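In `C/[C:2](N)=[CH:9]/C[N:4]=[C:7]=O>>C[C@@:2]1(N)[C:7](=O)[N:4]2C[C@@H:9]21`, an amino group and a methyl group sit on C2, one hydrogen and a methylene group sit on C9, and that methylene group bears the isocyanate nitrogen N4, doubly bonded to C7. The steps classed with this one are steps that start from one molecule, taken from a public data set and computed anew; they share one pattern of bonds with it: a carbon-carbon bond forms, a carbon-nitrogen bond forms, a carbon-carbon double bond becomes a single bond and a carbon-nitrogen double bond becomes a single bond. The class takes in which changing bonds share an atom and leaves out all else in a structure; in size the members go up to 9 non-hydrogen atoms. The reactant is one open chain with two unsaturated units, the C2-C9 double bond and the isocyanate group, and one methylene group stands between C9 and N4. C7, the isocyanate carbon, carries a double bond to N4, a double bond to oxygen and no other group. The amino nitrogen stands directly on the carbon-carbon double bond, an enamine arrangement. In the step, C2-C7 forms and C9-N4 forms, while C2-C9 drops to a single bond and N4-C7 drops to a single bond. The product is bicyclic: a four-membered lactam ring of C2, C7, N4 and C9 is fused to a three-membered ring of N4, C9 and the methylene carbon, and the new bond C9-N4 is shared by both rings. C2 now bears the methyl group, the amino group, C7 and C9, and C7 is the lactam carbonyl carbon attached to N4. C2 and C9 are drawn as stereocentres. Barriers from the minimum at the reactant end of the path, in electronic energy, in the gas phase, on geometries optimised at B3LYP-D3(BJ)/def2-SVP. Between B3LYP-D3(BJ)/def2-SVP and ωB97M-V/def2-TZVP this step's barrier moves by -3.2 kcal/mol: from 62.7 kcal/mol to 59.5 kcal/mol. The class's own record, 91 steps computed alike: a median move of -2.8 kcal/mol, eight of ten from -6.6 kcal/mol to +1.3 kcal/mol: this step lies inside that span. The class moves by -2.8 kcal/mol in the median, by less than its allowance; on a single step the median may help or not; what carries over to a next step computed alike is the barrier at B3LYP-D3(BJ)/def2-SVP plus the class's median, with an allowance of 4.1 kcal/mol, as an estimate of the barrier at ωB97M-V/def2-TZVP: of the steps counted, eight of ten or more bear that out. This step's own two misses: 3.2 kcal/mol with nothing added, 0.4 kcal/mol with the median added (59.9 kcal/mol against 59.5 kcal/mol); the second is within the allowance. This step belongs to the 91 steps counted.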